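`CC(C)/[CH:5]=[S+:9]/[O-:6].C[C:3](C(F)(F)F)=[CH2:1]`

The ring of atoms in which the bonds change has five members at the saddle point, C5, S9, O6, C3 and C1, and the reaction as drawn carries them by their labels: `CC(C)/[CH:5]=[S+:9]/[O-:6].C[C:3](C(F)(F)F)=[CH2:1]>>CC(C)[C@@H:5]1[S:9][O:6][C@:3](C)(C(F)(F)F)[CH2:1]1`. As drawn, from left to right, this step is a 1,3-dipolar cycloaddition of a sulfine (a thiocarbonyl oxide) to an alkene. The shape that the calculation finds at the saddle point is exo. Endo and exo go by the alkene's methyl group here, and not by its trifluoromethyl group.

What are the two partners? One is the sulfine `CC(C)/[CH:5]=[S+:9]/[O-:6]`. Its reacting chain runs C5, S9, O6: C5 is doubly bonded to S9, S9 carries a positive formal charge, and O6, singly bonded to S9, carries a negative formal charge. The other is the alkene `[CH2:1]=[C:3](C)C(F)(F)F`, whose double bond joins C1, a methylene end, to C3.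

What do the reacting atoms bear? C5 carries one hydrogen and an isopropyl group, so the branching carbon of that group stands next to C5. S9 and O6 carry no substituent. C1 carries two hydrogens. C3 carries a methyl group and a trifluoromethyl group, so the three fluorine atoms sit on the carbon next to C3. Both substituted carbons of the alkene and the sulfine, C3 and C5, thus bear branched or fluorinated groups as drawn, while C1 bears none.

What does the product look like? It is `CC(C)[C@H:5]1[CH2:1][C@@:3](C)(C(F)(F)F)[O:6][S:9]1`. Going around its ring, one passes C5, S9, O6, C3, C1 and returns to C5. C5 and C3 are drawn as stereocentres, and S9 and O6 carry no formal charge.

Which bonds change between these structures? Two bonds form: C5-C1 is a new bond between the carbon of the sulfine and the methylene end, and O6-C3 is a new bond between the oxygen of the sulfine and the substituted carbon of the alkene. C5-S9 drops to a single bond, and C1-C3 drops to a single bond. S9-O6 is drawn single on both sides of the arrow.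

One question remains for this step: what share of their change have C5-C1 and O6-C3 made when the path crosses its saddle point, and where does that share stand among steps of its class?

At B3LYP-D3(BJ)/def2-SVP in the gas phase: electronic energies, counted from the complex of the two partners; a bond's progress is the share made of its change in Wiberg bond order between the path's two ends. 15.1 kcal/mol up to the saddle point, -36.6 kcal/mol from end to end of the path. The saddle point has C5-C1 at 2.18 Å (bond order 0.40) and O6-C3 at 2.23 Å (bond order 0.26). On the mean the two forming bonds have come 34% of their way at the saddle point; the 299 steps of its class computed alike show a median of 37%, eight of ten between 33% and 39%: this step lies at the lower edge of that span, within a point of its end. Cut in two at their median reaction energy, -30.6 kcal/mol, these steps part so: the more downhill half has its saddle points at a median of 36%, the other half at 38%: in this class the bonds have come less far at the saddle points of the more downhill steps; this step is of the more downhill half. Its class beside two others computed alike, in the order of their median reaction energies; each gives that median and the median of how far the bonds have come at the saddle points: 45 steps of the kind an addition of a singlet carbene to an alkyne (a cyclopropene forms): -66.8 kcal/mol, 26%; this step's own class, 299 steps: -30.6 kcal/mol, 37%; 90 steps of the kind a retro-Diels-Alder loss of an alkyne from a 7-oxanorbornadiene to a furan: +11.2 kcal/mol, 60%. A next step of this step's class has 4 points to allow for around the class's median: eight of ten or more of its steps keep within that; less far the more downhill that next step is. A basis as small as def2-SVP describes oxidised sulfur poorly. On the same geometries the more reliable ωB97M-V/def2-TZVP gives this step a barrier of 22.4 kcal/mol and a reaction energy of -31.7 kcal/mol. At ωB97M-V/def2-TZVP the median reaction energy for this step's class would be about -27 kcal/mol in place of -30.6 kcal/mol.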